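Look at the reaction as drawn: `C[C@@]1(S(C)(=O)=O)C[C@@H:8]2[N:1]=[N:7][C@H:2]1[CH:6]=[N:9]2>>C[C@@]1(S(C)(=O)=O)C[CH:8]=[N:9][CH:6]=[CH:2]1.[N:7]#[N:1]`. What sits on or next to the reacting atoms? C2 is bonded to a quaternary ring carbon that carries a methyl group and a methylsulfonyl group. C8 has a methylene neighbour, and that methylene links to the same quaternary carbon. Two bridges run between C2 and C8: an azo bridge made of N1 and N7, and an imine bridge made of C6 and N9.

As drawn, from left to right, this step is a retro-Diels-Alder loss of dinitrogen from the bicyclic adduct of an azine and an alkene.

Which bonds change? C2-N7 and N1-C8 break. N7-N1 rises to a triple bond, C2-C6 and C8-N9 rise to double bonds, and N9-C6 drops to a single bond.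

From the structures alone, how high should the barrier be? The forecaster pictured the two carbon-nitrogen bonds breaking in one concerted event. It reasoned that the new double bonds would join into a conjugated system. The forecaster expected that developing conjugation to lower the barrier. The forecaster reasoned that the step should run downhill, with a very strong nitrogen-nitrogen triple bond and a conjugated ring as its gains.

Now for the calculation. Unless something else is named, an energy here is an electronic energy at ωB97M-V/def2-TZVP on geometries from B3LYP-D3(BJ)/def2-SVP in the gas phase, and a barrier is counted from the reactant at its lowest located minimum. So what is the climb? The calculation finds a 14.3 kcal/mol barrier in electronic energy above the reactant at its lowest located minimum at ωB97M-V/def2-TZVP//B3LYP-D3(BJ)/def2-SVP in the gas phase. The blind forecast of 32.0 kcal/mol for the barrier in electronic energy above the reactant at its lowest located minimum at ωB97M-V/def2-TZVP//B3LYP-D3(BJ)/def2-SVP in the gas phase was 17.7 kcal/mol too high.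

Does that number stay put when you change the kind of energy? Take the kinds in turn. The ladder starts with a 12.3 kcal/mol barrier in electronic energy with zero-point energy above the reactant at its lowest located minimum at ωB97M-V/def2-TZVP//B3LYP-D3(BJ)/def2-SVP in the gas phase. Its next rung is a 12.6 kcal/mol barrier in enthalpy above the reactant at its lowest located minimum at ωB97M-V/def2-TZVP//B3LYP-D3(BJ)/def2-SVP in the gas phase. Then comes a 12.1 kcal/mol barrier in free energy (harmonic, 1 atm) above the reactant at its lowest located minimum at ωB97M-V/def2-TZVP//B3LYP-D3(BJ)/def2-SVP in the gas phase. After that stands a 12.2 kcal/mol barrier in free energy (low modes after Grimme, 1 atm) above the reactant at its lowest located minimum at ωB97M-V/def2-TZVP//B3LYP-D3(BJ)/def2-SVP in the gas phase.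

What about the standard state? The standard state of a free energy for a dissolved species is a fixed reference concentration at which each species is counted, in place of a fixed pressure. On that footing you read a 12.1 kcal/mol barrier in free energy (harmonic, 1 M) above the reactant at its lowest located minimum at ωB97M-V/def2-TZVP//B3LYP-D3(BJ)/def2-SVP in the gas phase. Its partner is a 12.2 kcal/mol barrier in free energy (low modes after Grimme, 1 M) above the reactant at its lowest located minimum at ωB97M-V/def2-TZVP//B3LYP-D3(BJ)/def2-SVP in the gas phase.

Where does the count start? So far every barrier has had one starting point, the one named at the outset. The minimum at the reactant end of the path is a second starting point. That one carries an 11.2 kcal/mol barrier in electronic energy above the minimum at the reactant end of the path at ωB97M-V/def2-TZVP//B3LYP-D3(BJ)/def2-SVP in the gas phase.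

Where does the step lead? The path ends at a -39.6 kcal/mol reaction energy in electronic energy between the minima at the two ends of the path at ωB97M-V/def2-TZVP//B3LYP-D3(BJ)/def2-SVP in the gas phase. The same pair of minima also appears as a -36.9 kcal/mol reaction energy in electronic energy between the minima at the two ends of the path at B3LYP-D3(BJ)/def2-SVP in the gas phase. One last reaction energy remains. Here the calculation arrives at a -36.7 kcal/mol reaction energy in electronic energy between the separate, relaxed molecules of the two sides at ωB97M-V/def2-TZVP//B3LYP-D3(BJ)/def2-SVP in the gas phase. The blind forecast of -48.0 kcal/mol for the reaction energy in electronic energy between the separate, relaxed molecules of the two sides at ωB97M-V/def2-TZVP//B3LYP-D3(BJ)/def2-SVP in the gas phase was 11.3 kcal/mol too low.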